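At the reactant end of the path, before any bond has started to change, the two molecules still carry every bond they are drawn with. The reaction as drawn is `C/[N+:5]([CH2-:1])=[CH:2]/C#N.CC(=O)[C:3](C)=[CH2:6]>>CC(=O)[C@:3]1(C)[C@@H:2](C#N)[N:5](C)[CH2:1][CH2:6]1`. As drawn, from left to right, this step is a 1,3-dipolar cycloaddition of an azomethine ylide to an alkene.

The ylide `C/[N+:5]([CH2-:1])=[CH:2]/C#N` is built around N5, which carries a formal positive charge and has three carbon neighbours. These are a methyl group, the methylene carbon C1, drawn with a formal negative charge, and the methine carbon C2, joined to N5 by a double bond. C2 bears one hydrogen and a cyano group; C1 bears two hydrogens and no other group. The two carbon ends of the ylide, C1 and C2, therefore stand on either side of N5, one bearing only hydrogens and the other bearing the cyano group.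

The alkene `CC(=O)[C:3](C)=[CH2:6]` has a double bond between C3 and C6. C6 is a terminal methylene carbon with two hydrogens. C3 bears no hydrogen: it carries a methyl group and an acetyl group, whose carbonyl carbon is bonded directly to C3.

Two bonds form between the two molecules. C2-C3 forms between the carbon bearing the cyano group and the carbon bearing the methyl and acetyl groups, and so joins the two substituted ends. C1-C6 forms between the two methylene carbons. No bond breaks in this step, and C3-C6 drops to a single bond.

The product `CC(=O)[C@@:3]1(C)[CH2:6][CH2:1][N:5](C)[C@@H:2]1C#N` contains a five-membered ring, which runs from N5 through C1, C6, C3 and C2 back to N5. N5 is now a neutral amine nitrogen with three single bonds, one of them to its methyl group, and the formal charges of the ylide are gone. C3 has become a quaternary carbon with four carbon neighbours: C2, C6, the methyl carbon and the carbonyl carbon of the acetyl group. C2 keeps its hydrogen and its cyano group, so the cyano and acetyl groups stand on neighbouring ring atoms. The product is drawn with a defined configuration at both C2 and C3. The transition state of this step is endo, with the carbonyl of the acetyl group s-cis to the C3-C6 double bond.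

A bond's progress is the share made of its change in Wiberg bond order from end to end of the path; the energies, electronic, in the gas phase, at B3LYP-D3(BJ)/def2-SVP, count from the complex of the two partners. The barrier comes to 2.6 kcal/mol, the reaction energy to -36.8 kcal/mol. The saddle point in numbers: C2-C3 2.90 Å (bond order 0.11) and C1-C6 2.21 Å (bond order 0.34). 21%: so far, on the mean, the two forming bonds have come at the saddle point; over 258 steps of the class, computed alike, the median is 27%, and the middle eight tenths run from 20% to 30%: this step lies at the lower edge of that span, within a point of its end. These steps split at their median reaction energy, -43.0 kcal/mol: the more downhill half has its saddle points at a median of 26%, the other half at 27%: within a point of each other: in this class the two halves do not part; this step is of the less downhill half. Beside two other classes computed alike, from the most downhill on, each with its median reaction energy and the median of how far the bonds have come at its saddle points: this step's class, 258 steps: -43.0 kcal/mol, 27%; a hetero-Diels-Alder reaction of a diene with a heterodienophile, 614 steps: -15.4 kcal/mol, 43%; a [1,5]-sigmatropic shift of a silyl group around a cyclopentadiene ring, 152 steps: +1.4 kcal/mol, 51%. Eight of ten or more of the steps of this step's class keep within 7 points of its median; allow for as much on a next step of the class. On the same geometries the more reliable ωB97M-V/def2-TZVP gives this step a reaction energy of -47.6 kcal/mol. At ωB97M-V/def2-TZVP the median reaction energy for this step's class would be about -52 kcal/mol in place of -43.0 kcal/mol.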